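How does this step go, and how high is its barrier: `n1(CCN)c2ccc[n:9]c2c(S(=O)(=O)c2n3ccsc3nc2Cl)c1.C([CH2:5][Br:2])=C>>[CH2:5](C=C)[n+:9]1c2c(cn(c2ccc1)CCN)S(=O)(c1n2c(nc1Cl)scc2)=O.[Br-:2]`?

Begin with the bonds. N9-C5 forms and C5-Br2 breaks, and those two are all that change. N9 is the ring nitrogen of the six-membered ring in the substrate, and as drawn it carries neither hydrogen nor substituent. C5 is the methylene carbon of the allyl bromide, bonded to bromine on one side and to the vinyl group on the other. In kind, the step is a displacement of halide from an alkyl halide by a pyridine-type nitrogen.

What stands near the reacting atoms? One ring carbon next to N9 is a fusion atom shared with the five-membered ring, and the carbon beside that fusion atom bears the sulfonyl group, which links to the chlorinated fused ring system. The aminoethyl chain stands on the nitrogen of that same five-membered ring. In the product N9 bears the allyl group and a formal positive charge, and bromide carries a negative one.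

How long are the two bonds at the saddle point? The calculation yields a C5-Br2 separation of 1.96 Å in the path's first minimum. The optimised structures then show 1.94 Å for N9-C5 and 2.59 Å for C5-Br2 at the saddle, and N9-C5 measuring 1.48 Å in the path's last minimum.

A word on the numbers that come next: bond orders (Wiberg) and charges come from GFN2-xTB. How far has each bond changed at the saddle point? The two bonds carry N9-C5 with a bond order of 0.38 in the transition structure and C5-Br2 with a bond order of 0.45.

Which partner gives up electrons? The substrate has given up charge at the saddle point, and the allyl bromide has taken up charge at the saddle point.

That leaves the height of the step. Behind coordinates and energies stands OrbMol v2, a neural network potential. For the energy, gas-phase electronic energy is meant, measured from the two partners' complex, if nothing else is said. The calculation gives this step a barrier of 31.3 kcal/mol. The barrier is that of a single initial conformer. The potential stands in for ωB97M-V/def2-TZVPD.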